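On seeing `c1cncc([C:7]#[C:1][CH2:3][O:2][CH:6]=[CH2:5])c1` beside `c1cncc([C:7]([CH2:5][CH:6]=[O:2])=[C:1]=[CH2:3])c1`, the forecaster thought of a shift in which one bond is given up in the middle of a chain of six atoms and another is made between its ends. The drawn structures show what must happen. O2-C3 breaks. C5-C7 forms. The atoms C7, C1, C3, O2, C6 and C5 are the ones that take part, and the pyridine ring stays on C7 throughout. In the product C6 carries the aldehyde oxygen O2, and C7, C1 and C3 make up an allene.

How high would the barrier be? The forecaster reasoned that the ring on C7 should stabilise whatever partial character develops at that carbon in the cyclic arrangement. It reasoned further that a pyridine ring should help to take up electron density flowing toward C7. From this it expected a barrier somewhat under that of the unsubstituted parent, within the range it thought usual for neutral rearrangements of this kind without a catalyst.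

How long would the two bonds be at the saddle point? The forecaster expected O2-C3 to be stretched only moderately. It expected C5-C7 to be still long, because in the forecaster's view a linear alkyne carbon would have to bend while the terminal vinyl carbon approaches.

Where on the way from reactant to product would the saddle point lie? The forecaster argued that the new carbonyl group should make the step release free energy, which might speak for an early saddle point. It judged that the cyclic array would nevertheless stand about midway between the two sides, and its guess was a central transition state.

Now to the calculation, geometry at the start. The new carbon-carbon contact comes out in the optimised saddle point as C5-C7 at 2.24 Å at the transition state, against C5-C7 at 1.52 Å at the product end of the path. The blind forecast of 2.28 Å for C5-C7 at the transition state was 0.04 Å too long, which counts as a hit.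

The ether bond is the next to ask about. The path begins with O2-C3 at 1.42 Å at the reactant end of the path, and the saddle point has O2-C3 at 1.86 Å at the transition state. On this distance, the forecast of 1.98 Å for O2-C3 was 0.12 Å too long, which counts as a hit.

How does the path run between its two ends? In the calculation the path runs in one stage, and the reacting atoms form a ring of six atoms at the saddle point.

How far have the bonds come there? A convention is needed for that question: charges are IAO charges and bond orders are Wiberg bond orders in the IAO basis, at B3LYP-D3(BJ)/def2-SVP. By this count C5-C7 has made 32% of its change in bond order at the transition state, and O2-C3 has made 50% of its change in bond order. The four bonds that only change their order can be followed in the same way. The oxygen side has a bond order of 1.38 for C6-O2 and a bond order of 1.51 for C5-C6. The alkyne side has a bond order of 1.40 for C3-C1 and a bond order of 2.33 for C1-C7. Over the pair that is made and given up, the two forming and breaking bonds have made 41% of their change in bond order on average. As for the place of the saddle point, the blind forecast that the transition state would be central holds: the saddle point is central.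

The charges at the ends of the two bonds can be set side by side with their values in the reactant. O2 goes from a charge of -0.32 e on O2 at the reactant end of the path to a charge of -0.40 e on O2 at the transition state. For C7 the calculation has a charge of -0.04 e on C7 at the reactant end of the path and a charge of -0.01 e on C7 at the transition state.

The energies remain, and they need their convention as well: barriers are counted from the reactant at its lowest located minimum; unless something else is named they are given in free energy (harmonic, 1 M), in the gas phase, at ωB97M-V/def2-TZVP//B3LYP-D3(BJ)/def2-SVP. Across the whole step the computed balance is a reaction energy of -19.7 kcal/mol in free energy (harmonic, 1 M) between the separate, relaxed molecules of the two sides at ωB97M-V/def2-TZVP//B3LYP-D3(BJ)/def2-SVP in the gas phase. The climb to the saddle point comes out as a barrier of 33.8 kcal/mol in free energy (harmonic, 1 M) above the reactant at its lowest located minimum at ωB97M-V/def2-TZVP//B3LYP-D3(BJ)/def2-SVP in the gas phase. The blind forecast of 29.0 kcal/mol for the barrier in free energy (harmonic, 1 M) above the reactant at its lowest located minimum at ωB97M-V/def2-TZVP//B3LYP-D3(BJ)/def2-SVP in the gas phase was 4.8 kcal/mol too low.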